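Question: for the step `C1[C@H]2N[C@H:5]2[C@H:8]1[OH:3]>>C([C@H]1N[CH2:5]1)[CH:8]=[O:3]`, what did a blind forecast say about the barrier and the transition state, what does the calculation give, and what became of each guess?

The forecaster could see the two drawn structures, the list of bonds that change, and the level and medium of the calculation. No energy, no length and no bond order was available to it. The reactant `[OH:3][C@H:8]1C[C@H]2N[C@@H:5]12` has a four-membered carbon ring that shares one bond with a three-membered ring holding the nitrogen. C5 belongs to both rings, and its neighbour C8 carries the hydroxyl group O3-H3. In the product `[O:3]=[CH:8]C[C@@H]1[CH2:5]N1` the four-membered ring is gone and the three-membered ring remains. Between the two pictures C8-C5 breaks, O3-H3 breaks, C5-H3 forms, and O3-C8 rises to a double bond. The four reacting atoms O3, C8, C5 and H3 form a ring of four atoms at the transition state.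

The forecaster reasoned that a hydrogen shift from oxygen to carbon within a ring of four atoms should be costly. It reasoned that the hydrogen would have to move between two atoms set close in a bent arrangement. The forecaster argued that no neighbouring unsaturation would take up the character developing at C5. The forecaster thought that opening the fused four-membered ring and making a carbonyl group would place the product below the reactant, and it reasoned that this should bring the barrier beneath the value of an ordinary shift of this kind. The nitrogen was expected to give scant electronic help. On the look of the saddle point, the forecaster argued that a product lying below the reactant should keep the transition state from being late. It reasoned that the carbon-carbon bond would still need stretching before the hydrogen could shift, so it expected a central transition state. The forecaster pictured the breaking carbon-carbon bond as clearly stretched, and it pictured the new carbon-hydrogen bond as still longer than a finished one.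

Now the geometry. The reactant has C8-C5 at 1.54 Å in the reactant as the data set optimised it and O3-H3 at 0.98 Å. At the saddle point the calculation gives lengths of 1.49 Å for C5-H3 and 1.30 Å for O3-H3 and 1.90 Å for C8-C5 at the transition state. The product has C5-H3 at 1.09 Å in the product as the data set optimised it.

How far has each bond come? For what follows, bond orders are Wiberg bond orders in the IAO basis and charges are IAO charges, at B3LYP-D3(BJ)/def2-SVP on the data set's geometries. The calculation gives a bond order of 0.26 for C5-H3 at the transition state, a bond order of 0.31 for O3-H3 and a bond order of 0.46 for C8-C5. The carbon-oxygen bond shows a bond order of 1.17 for O3-C8. As shares of the whole change, C5-H3 stands at 27% of its change in bond order, and O3-H3 stands at 63% of its change in bond order. For the ring bond, C8-C5 stands at 52% of its change in bond order. Over the set, the three forming and breaking bonds have made 48% of their change in bond order on average. The calculation also gives a synchronicity of 0.79 at the transition state. On the new bond to hydrogen set against the two breaking ones: at the transition state, O3-H3 is further along than C5-H3, and C8-C5 is further along than C5-H3 at the transition state. The charges at the two ring carbons are C5 with a charge of -0.07 e in the reactant as the data set optimised it and C8 with a charge of 0.10 e. At the saddle point the calculation gives C5 with a charge of -0.26 e at the transition state and C8 with a charge of 0.26 e.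

Next the energies, and a word on how they are counted: barriers are counted from the reactant as the data set optimised it; unless something else is named they are given in enthalpy, in the gas phase, at B97-D3/def2-mSVP. The energies at B97-D3/def2-mSVP are those of the data set of Grambow, Pattanaik and Green; the set checked that the motion of the imaginary mode fits the bonds that change and reports no path followed down from the saddle point; bond orders, charges and any energy named at B3LYP-D3(BJ)/def2-SVP are ours, on the data set's geometries. For the forward step the calculation gives a barrier of 66.8 kcal/mol in enthalpy at B97-D3/def2-mSVP in the gas phase (above the reactant as the data set optimised it). Between the two sides it gives a reaction energy of -20.3 kcal/mol in enthalpy at B97-D3/def2-mSVP in the gas phase (between the two sides as the data set optimised them). For the back reaction it gives a reverse barrier of 87.1 kcal/mol in enthalpy at B97-D3/def2-mSVP in the gas phase (above the product as the data set optimised it).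

The verdicts follow, item by item. On the height: the blind forecast of 41.0 kcal/mol for the barrier in enthalpy at B97-D3/def2-mSVP in the gas phase (above the reactant as the data set optimised it) came out 25.8 kcal/mol too low. On where the saddle point stands: the blind forecast that the transition state would be central holds: the saddle point is central. On the new bond to hydrogen: the blind forecast of 1.45 Å for C5-H3 at the transition state came out 0.04 Å too short, which counts as a hit. On the ring bond: the forecast of 2.05 Å for C8-C5 came out 0.15 Å too long, which counts as a hit.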